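`COC(OC)[C:6](=[O:7])[N:4](C)[SiH:2](C)C`

Trust the drawing and nothing beyond it. N4 carries a methyl group, C6 and Si2. Si2 carries a hydrogen and two methyl groups, and N4 is its only link to the rest of the molecule. C6 is a carbonyl carbon: it holds O7 by a double bond, N4 by a single bond, and on its third side a carbon that bears a hydrogen and two methoxy groups. O7 has C6 as its sole neighbour. No atom bears a formal charge. The reaction as drawn is `COC(OC)[C:6](=[O:7])[N:4](C)[SiH:2](C)C>>COC(OC)/[C:6]([O:7][SiH:2](C)C)=[N:4]\C`.

The step drawn here, read from left to right, is a 1,3-shift of a silyl group from nitrogen to oxygen.

Compare the two sides atom by atom, and check each change. On the right, Si2 sits on O7, and N4 holds only its methyl group and C6. The silicon keeps its hydrogen and both methyl groups. The carbon with the two methoxy groups has the same connections on both sides. So Si2-O7 forms and Si2-N4 breaks. N4-C6 rises to a double bond, and C6-O7 drops to a single bond. That is all the drawing can vouch for; it carries no energy and no distance.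

From here on the calculation has to speak, and its terms come with it. Here, energies are given in electronic energy at B3LYP-D3(BJ)/def2-SVP in the gas phase, unless something else is named, and a barrier is counted from the minimum at the reactant end of the path. Likewise, bond orders are Wiberg bond orders in the IAO basis.

Look hard at Si2 on the climb: how far does it stand from O7, and how far from N4? In the calculation, 25% into the stretch of the path in which the bonds change, the electronic energy at B3LYP-D3(BJ)/def2-SVP in the gas phase stands at 12.0 kcal/mol above the minimum at the reactant end of the path; Si2-O7 is 2.16 Å long (bond order 0.26), Si2-N4 is 1.92 Å long (0.60).

Where, then, does the transition state lie? In the computed path, the transition state comes at 41% of the stretch of the path in which the bonds change.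

How high does it stand? The calculation gives the step a 14.0 kcal/mol barrier in electronic energy above the minimum at the reactant end of the path at B3LYP-D3(BJ)/def2-SVP in the gas phase. Beside it stands an 11.7 kcal/mol barrier in electronic energy above the minimum at the reactant end of the path at ωB97M-V/def2-TZVP//B3LYP-D3(BJ)/def2-SVP in the gas phase, from a second calculation on the same geometry.

How far have the bond changes come at that saddle point? Judged by how far the bond changes have come at the transition state, 48% on average (under 40% early, over 60% late), the transition state is central; the per cent of the stretch says where it lies on the way, which is another measure. The path runs in one stage.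

Further on, what is left of Si2-N4, and how long is Si2-O7? Along the computed path, 99% into the stretch of the path in which the bonds change, the electronic energy at B3LYP-D3(BJ)/def2-SVP in the gas phase stands at 5.0 kcal/mol above the minimum at the reactant end of the path; Si2-O7 is 1.75 Å long (bond order 0.69), Si2-N4 is 2.63 Å long (0.09).

At 99% of that stretch the path is not yet at its end: the energy there lies 2.5 kcal/mol above the minimum at the product end of the path. The step as a whole carries a reaction energy of 2.5 kcal/mol in electronic energy between the minima at the two ends of the path at B3LYP-D3(BJ)/def2-SVP in the gas phase.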